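`O=C/[CH:4]=[CH:1]/C(F)(F)F.FC(F)(F)[C:7](=[O:8])[O:6][OH:5]`

Which bonds have to be made and broken here, from C4-O5 to O5-O6? Take the reaction as drawn: `O=C/[CH:4]=[CH:1]/C(F)(F)F.FC(F)(F)[C:7](=[O:8])[O:6][OH:5]>>O=C[C@@H:4]1[C@@H:1](C(F)(F)F)[O:5]1.FC(F)(F)[C:7]([OH:8])=[O:6]`. The step drawn here, read from left to right, is an epoxidation of an alkene by a peracid (the Prilezhaev reaction).

What are the two molecules on the left? The first, `O=C/[CH:4]=[CH:1]/C(F)(F)F`, is a four-carbon aldehyde with a carbon-carbon double bond between C4 and C1, drawn trans. The second, `[O:8]=[C:7]([O:6][OH:5])C(F)(F)F`, is trifluoroperacetic acid: C7 carries O8 by a double bond and O6 by a single bond, O6 is joined to O5, and O5 carries H5. At the start, O5 has no bond to either carbon of the double bond.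

What sits on the reacting atoms? C4 bears the aldehyde group and one hydrogen. C1 bears the trifluoromethyl group and one hydrogen. So each carbon of the double bond carries a different group. On the acid's side, C7 bears a trifluoromethyl group of its own.

Now follow O5, the oxygen that travels. C4-O5 forms, C1-O5 forms, and O5-O6 breaks. C4-C1 drops to a single bond. In the end O5 has C4 and C1 as its two neighbours and no hydrogen. The product `O=C[C@H]1O[C@@H]1C(F)(F)F` is an epoxide, a three-membered ring of two carbons and one oxygen, with the aldehyde group and the trifluoromethyl group on its carbons.

And what becomes of H5? O5-H5 breaks and H5-O8 forms, so the hydrogen passes from O5 to O8. Now look at C7: C7-O8 drops to a single bond and O6-C7 rises to a double bond. The two oxygens on C7 have swapped roles: O6 ends as the doubly bonded oxygen, O8 as the hydroxyl oxygen bearing H5. The peracid has become `O=C(O)C(F)(F)F`, trifluoroacetic acid.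

How many bonds is that, then? Three form, two break, and three others change order, all in the same step. The calculation has the aldehyde's carbonyl group s-trans to the C4-C1 double bond in the transition state of this step.

A bond's progress is the share made of its change in Wiberg bond order from end to end of the path; the energies, electronic, in the gas phase, at B3LYP-D3(BJ)/def2-SVP, count from the complex of the two partners. 22.0 kcal/mol is the barrier, -53.9 kcal/mol the reaction energy. At the saddle point C4-O5 measures 2.24 Å (bond order 0.24), C1-O5 measures 1.85 Å (bond order 0.43), H5-O8 measures 1.65 Å (bond order 0.14), O5-H5 measures 1.02 Å (bond order 0.71) and O5-O6 measures 1.81 Å (bond order 0.52). There the several forming and breaking bonds have come 29% of their way on the mean; in its class, 120 steps computed alike, the median is 28% and eight of ten lie between 23% and 32%: this step lies inside that span. Of these steps the half with a reaction energy of -52.6 kcal/mol or under has its saddle points at a median of 27%, the other half at 29%: in this class the bonds have come less far at the saddle points of the more downhill steps; this step is of the more downhill half. From class to class: of the 87 classes computed alike, the third whose median reaction energies are the most downhill (-107.9 kcal/mol to -31.5 kcal/mol) has its classes' saddle points at a median of 27%, the middle third 39%, the third at the uphill end (-9.5 kcal/mol to +39.7 kcal/mol) 51%; this step's class, at -52.6 kcal/mol, is of the first third; for related steps textbooks know this direction, the more downhill the earlier the saddle point, as the Hammond postulate. A next step of this step's class has 5 points to allow for around the class's median: eight of ten or more of its steps keep within that; less far the more downhill that next step is.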